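The forecaster had the drawn structures, the list of bonds that change, and the method to be used. It had no energy, no distance and no bond order from any calculation. The whole step reads `C[CH2:1][NH:3][CH:7](N)[CH3:9]>>C/[CH:1]=[NH+:3]\[CH-:7]N.[CH4:9]`.

What the drawing shows is plain enough. The starting material `C[CH2:1][NH:3][CH:7]([CH3:9])N` has a central nitrogen N3 flanked by two carbons. On one side is C1, the methylene carbon of an ethyl group, which carries H1. On the other side is C7, which bears an amino group and the methyl carbon C9. In the step C7-C9 breaks, C1-H1 breaks, and C9-H1 forms. Methane leaves. What stays is `C/[CH:1]=[NH+:3]\[CH-:7]N`, drawn with a double bond from C1 to N3, a positive formal charge on N3 and a negative one on C7. The reacting atoms C1, H1, C9, C7 and N3 form a ring of five at the transition state.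

The forecaster reasoned that cutting a carbon-carbon single bond to a saturated methyl group is costly in itself. It thought the leaving methyl would be a poor taker of hydrogen until its own bond to C7 was largely gone. The forecaster judged that a charge-separated product without any surrounding medium should sit well above the neutral starting material. From these points it expected a very high barrier. The forecaster inferred that a product of such high energy should pull the transition state toward itself, so that the transition state would come late. It expected C7-C9 to be very long there. It also expected C1-H1 to be stretched substantially, with the hydrogen pictured roughly midway between the two carbons.

Now to what the calculation says about the shape of the saddle point. The carbon-carbon bond to the methyl group starts from a C7-C9 distance of 1.54 Å at the reactant end of the path. The optimised saddle point has a C7-C9 distance of 2.68 Å at the transition state. On this distance, the forecast of 2.15 Å for C7-C9 is 0.53 Å shorter than the calculated value.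

The hydrogen comes next. In the starting material the geometry shows a C1-H1 distance of 1.11 Å at the reactant end of the path. At the top of the path the hydrogen sits with a C1-H1 distance of 1.32 Å at the transition state and a C9-H1 distance of 1.54 Å. The forecast of 1.45 Å for C1-H1 is 0.13 Å longer than the calculated value and counts as a hit.

Distances give one view, and the bond orders give another. A word on definitions: by bond order is meant the Wiberg bond order in the IAO basis, by charge the IAO charge. For the methyl bond, C7-C9 has covered 73% of the way to its product bond order at the transition state. For the two bonds to the hydrogen, C1-H1 has covered 41% of the way to its product bond order, and C9-H1 has covered 42% of the way to its product bond order. Set side by side, the bond order of C7-C9 at the transition state, 0.27, is smaller than that of C1-H1, 0.56. As for the course of the hydrogen transfer, along the path C9-H1 and C1-H1 change together, and the path runs in one stage. The methyl carbon also carries charge along the way: the analysis assigns a charge of -0.41 e on C9 at the reactant end of the path and a charge of -0.67 e on C9 at the transition state.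

How far along is the saddle point as a whole? Across the set, on average the three forming and breaking bonds stand at 52% of their change in bond order. Regarding its place on the path, the blind forecast that the transition state would be late does not hold: the transition state is central.

That leaves the energies. By way of convention, the level is B3LYP-D3(BJ)/def2-SVP in the gas phase and the energies are given in electronic energy, unless something else is named; a barrier is counted from the minimum at the reactant end of the path. The two ends of the path are separated by a reaction energy of 39.1 kcal/mol in electronic energy between the minima at the two ends of the path at B3LYP-D3(BJ)/def2-SVP in the gas phase. The climb to the saddle point comes out as a 70.8 kcal/mol barrier in electronic energy above the minimum at the reactant end of the path at B3LYP-D3(BJ)/def2-SVP in the gas phase. For that height, the blind forecast of 80.0 kcal/mol for the barrier in electronic energy above the minimum at the reactant end of the path at B3LYP-D3(BJ)/def2-SVP in the gas phase lies 9.2 kcal/mol over the calculated value. On the same geometries the more reliable ωB97M-V/def2-TZVP gives this step a barrier of 80.2 kcal/mol and a reaction energy of +47.2 kcal/mol.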